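`N#Cc1ccc([N:6]=[N+:8]=[N-:7])cc1.NC(=O)[CH:5]=[CH2:9]>>N#Cc1ccc([N:6]2[N:8]=[N:7][C@H:5](C(N)=O)[CH2:9]2)cc1`

`C[N:6]=[N+:8]=[N-:7].NC(=O)[CH:5]=[CH2:9]>>C[N:6]1[N:8]=[N:7][C@H:5](C(N)=O)[CH2:9]1`

The two reactions drawn here belong to one class: read from left to right, each is a 1,3-dipolar cycloaddition of an azide to an alkene.

In the 4-cyanophenyl member and the methyl member alike, the alkene partner is acrylamide: C5 and C9 are joined by a double bond, C9 is the methylene end, and C5 carries a hydrogen and the carboxamide group. The other partner in each member is an organic azide, a chain of three nitrogens in which N6 carries the substituent, N8 stands in the middle with a formal positive charge, and N7 is the terminal nitrogen with a formal negative charge. Two bonds form in both members: N6-C9 joins the substituted azide nitrogen to the methylene end, and N7-C5 joins the terminal nitrogen to the carbon that bears the carboxamide group. No bond is drawn as breaking. In the same step, C9-C5 drops to a single bond and N6-N8 drops to a single bond, while N8 and N7 are drawn joined by a double bond on both sides of the arrow. The one group that differs is the substituent on N6, an atom that gains a bond in the reaction. In the 4-cyanophenyl member it is a benzene ring attached to N6, with a cyano group at the ring position opposite that attachment; in the methyl member it is a methyl group. Each product is a neutral ring of five atoms, N6, N8, N7, C5 and C9, with the substituent on N6 and the carboxamide group on C5, which is drawn as a stereocentre of one configuration.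

Both members' barriers are counted from the separated molecules; all barriers here are electronic energies in the gas phase; gaps of 1.0 kcal/mol or less are left uncalled; no structure is optimised anew for either level: the geometries are those of B3LYP-D3(BJ)/def2-SVP. The 4-cyanophenyl member comes to a barrier of 9.8 kcal/mol at B3LYP-D3(BJ)/def2-SVP, the methyl member to one of 9.0 kcal/mol; with 0.8 kcal/mol between the two, the barriers are too close to call. At ωB97M-V/def2-TZVP, the 4-cyanophenyl member has a barrier of 16.1 kcal/mol and the methyl member one of 14.2 kcal/mol: the two lie 1.9 kcal/mol apart, and the methyl member has the lower barrier. Between B3LYP-D3(BJ)/def2-SVP and ωB97M-V/def2-TZVP the two barriers move by +6.3 kcal/mol (the 4-cyanophenyl member) and +5.2 kcal/mol (the methyl member); the gap between the two, counted as the methyl member's barrier less the 4-cyanophenyl member's, changes from -0.8 kcal/mol to -1.9 kcal/mol, by 1.1 kcal/mol. Over 490 counted pairs, made of 505 reactions of this class, the median size of a barrier's move is 6.2 kcal/mol, that of a gap's move 0.4 kcal/mol; 0.8 kcal/mol or less is the move of eight gaps in ten; of the 278 pairs whose gap is called at B3LYP-D3(BJ)/def2-SVP, the order at ωB97M-V/def2-TZVP is the same in 240, the reverse in none and too close to call in 38; this pair is one of those counted. If a further pair of this class is in question, the gap at B3LYP-D3(BJ)/def2-SVP carries over to ωB97M-V/def2-TZVP as it is, within 0.8 kcal/mol in eight cases of ten; a single barrier is another matter: its median move, 6.2 kcal/mol, is at least twice the gap's, 0.4 kcal/mol; how true either level is lies outside these numbers. This pair's own move of the gap, 1.1 kcal/mol, lies beyond the 0.8 kcal/mol that covers eight cases of ten; the order of the two is too close to call at B3LYP-D3(BJ)/def2-SVP and called at ωB97M-V/def2-TZVP, with the methyl member the lower.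

How often such an estimate holds was counted on some computed cases of the class; for further cases it may hold less often.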